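The groups around the reacting atoms can be read from the reaction as drawn: `C[C@@H:4]1[C:8](=[O:2])[CH2:7][CH:5]=[C:3]1c1ccccc1F>>C/[CH:4]=[C:3](/c1ccccc1F)[CH:5]=[CH2:7].[C-:8]#[O+:2]`. The reactant is a five-membered ring ketone with one ring double bond. The carbonyl carbon C8 has two ring neighbours. On one side stands C4, which bears a methyl group and one hydrogen and is the stereocentre of the molecule. On the other side stands C7, a methylene group with no substituent. C4 is bonded to C3, an alkene carbon that carries a fluorophenyl ring, and C7 is bonded to C5, the other alkene carbon, which carries one hydrogen. One saturated carbon thus stands on each side between the carbonyl group and the ring double bond.

The product side holds no five-membered ring. C8 and O2 leave as carbon monoxide, and the four remaining ring carbons make up an open chain, C4, C3, C5, C7, which is a conjugated diene. Two bonds break, those from C8 to its ring neighbours, and no bond forms between atoms that were unbonded in the reactant. No hydrogen changes its place. The one double bond of the ring becomes the central single bond of the diene, and the two ring bonds beside it become the double bonds of the diene. The fluorophenyl ring stays on C3, an inner carbon of the chain. The methyl group stays on C4, a terminal carbon of the diene, which is no stereocentre in the product, and C7 is the methylene end. How high is the saddle point for this loss of carbon monoxide?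

Each number in a solvent rests on single points at the gas-phase geometries, in electronic energy at B3LYP-D3(BJ)/def2-SVP, and is set against the gas phase; the barrier is counted from the minimum at the reactant end of the path; up to 0.5 kcal/mol counts as about the same. The calculation gives this loss of carbon monoxide a barrier of 57.3 kcal/mol in the gas phase. In the conductor-like model acetonitrile raises the barrier by 1.9 kcal/mol and toluene raises it by 1.1 kcal/mol. In SMD acetonitrile raises the barrier by 3.2 kcal/mol and toluene raises it by 2.5 kcal/mol. The two continuum models part most for toluene: SMD gives a barrier 1.4 kcal/mol higher than the conductor-like model. Charges are IAO charges. The labelled atoms are the ring carbons C3, C4, C5, C7 and C8 and the carbonyl oxygen O2, and at them C4-C8 and C7-C8 break, C4-C3 and C5-C7 rise to double bonds, C3-C5 drops to a single bond and C8-O2 rises to the triple bond of carbon monoxide. Signs aside, the labelled atoms bear 0.40 e less charge at the transition state than at the reactant end of the path. In every 100 steps computed alike whose labelled atoms bear over 0.10 e less charge, signs aside, at the transition state, acetonitrile in the conductor-like model lowers the barrier in 31, raises it in 33 and leaves it about the same in 36: this step belongs to the 33 with the higher barrier; in SMD acetonitrile raises this step's barrier.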